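The alkyne `FC(F)C[C:1]#[CH:9]` has a terminal carbon, C9, that bears one hydrogen, and an inner carbon, C1, that bears a methylene group; this methylene group is joined to a carbon with two fluorines and one hydrogen. The borane `C[BH:8]C` holds two methyl groups and the hydrogen H8 on B8, which has three neighbours. The product side shows one molecule, the alkenylborane `C[B:8](C)/[CH:9]=[CH:1]/CC(F)F`. The step drawn here, read from left to right, is a hydroboration of an alkyne by a free monomeric borane, boron and hydrogen adding to one side over four centres. Between the two sides, C9-B8 and C1-H8 are new bonds and B8-H8 is lost: H8 passes from B8 to C1. C9-C1, a triple bond in the alkyne, is a double bond in the product. C9 now carries B8 and its own hydrogen; C1 carries the former H8 and the methylene group. As drawn, B8 and that methylene group stand on opposite sides of C9-C1. One set of geometries, optimised at B3LYP-D3(BJ)/def2-SVP, serves both levels; all energies are electronic energies in the gas phase; reaction energies are differences between the separate, relaxed molecules of the two sides. This step's reaction energy is -55.1 kcal/mol at B3LYP-D3(BJ)/def2-SVP and -50.9 kcal/mol at B3LYP-D3(BJ)/def2-TZVP; the shift is +4.2 kcal/mol. For this class (104 counted steps), the median shift is +4.4 kcal/mol, with eight of ten between +4.0 kcal/mol and +5.3 kcal/mol; this step is among those counted and lies inside that span. As to a further step of the class, the class's rule gives that step's reaction energy at B3LYP-D3(BJ)/def2-TZVP as the one at B3LYP-D3(BJ)/def2-SVP plus 4.4 kcal/mol; 0.9 kcal/mol is the margin (how far that span reaches from its median); that margin is on the change of level alone. On this step: -55.1 kcal/mol plus 4.4 kcal/mol gives -50.7 kcal/mol; the value computed at B3LYP-D3(BJ)/def2-TZVP is -50.9 kcal/mol; the two values lie 0.2 kcal/mol apart, inside the margin.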